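Which bonds change when the substrate reacts with the chloromethane, how long are they at the saddle point, and how high is the barrier of this one step? The step as drawn is `n1cn(Cc2ccc(cc2)C#N)c(c1)C[N:3]1[C@@H](CCCC)CN(C(=O)C1)c1ccc(cc1)Cl.[CH3:5][Cl:4]>>CCCC[C@H]1CN(c2ccc(Cl)cc2)C(=O)C[N@@+:3]1(Cc1cncn1Cc1ccc(C#N)cc1)[CH3:5].[Cl-:4]`. The substrate holds a six-membered ring with two nitrogens and one carbonyl group. N3 is the ring nitrogen that bears no aryl group, and it carries three carbon groups: the ring methylene next to the carbonyl carbon, the ring carbon with the butyl chain, and a methylene outside the ring that joins it to an imidazole ring. The other ring nitrogen belongs to the amide and bears a para-chlorophenyl group. The imidazole ring carries a para-cyanobenzyl group on the nitrogen next to the carbon with that methylene. C5 is a methyl carbon, with three hydrogens and Cl4 as its neighbours. As drawn, the step is a substitution of halide by a tertiary amine. Between reactants and products, N3-C5 forms and C5-Cl4 breaks. In the product, N3 bears four carbon groups and a formal positive charge, and Cl4 is a chloride ion.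

How long are these two bonds at the saddle point? In the reactant, the calculation shows a C5-Cl4 length of 1.79 Å at the path's reactant end. The optimised saddle point has lengths of 1.94 Å for N3-C5 and 2.34 Å for C5-Cl4 in the transition structure. The computed product has N3-C5 measuring 1.50 Å at the path's product end. GFN2-xTB gave both the charges and the Wiberg bond orders. What bond orders do N3-C5 and C5-Cl4 have at the transition state? The saddle point carries a bond order of 0.41 for N3-C5 at the saddle point and a bond order of 0.50 for C5-Cl4. Which of the two molecules gives up charge? The substrate has given up charge at the saddle point, and the chloromethane has taken up charge at the transition state.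

How high is this step? Both energies and geometries were obtained with OrbMol v2, which is a neural network potential. Counting starts at the complex of the two partners, in gas-phase free energy (Grimme's treatment of low modes, 1 atm and 298 K), unless noted. The computed step has a barrier of 41.9 kcal/mol. A single starting conformer underlies the barrier. The potential was built to copy ωB97M-V in def2-TZVPD.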